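Look with me at what is drawn, and start with the groups around the reacting atoms: `C[N:6](C)[C@@:9]1(CC2CCCC2)[N:4]=[N:7]1>>C[N:6](C)[C:9]CC1CCCC1.[N:4]#[N:7]`. The step drawn here, read from left to right, is a loss of dinitrogen from a diazirine to a carbene. What do you see on C9 in the reactant? C9 carries four bonds, to N4, N7, N6 and a methylene carbon. N6 is the nitrogen of a dimethylamino group, with two methyl groups and C9 as its three partners. The methylene carbon is bonded to a cyclopentane ring, and that makes the side chain on C9 a cyclopentylmethyl group. What about N4 and N7? You find each of them bonded to C9 and to the other, which makes a three-membered ring, and the link between them is drawn double. Neither nitrogen carries any further group. Which bonds break? Two do: C9-N4 and C9-N7. What stands on the right? N4 and N7 end up as `N#N`, drawn with a triple bond between them. In `C[N:6](C)[C:9]CC1CCCC1`, C9 has two bonds, one to N6 and one to the methylene carbon. Barriers are heights above the reactant at its lowest located minimum; barriers are told in electronic energy, at B3LYP-D3(BJ)/def2-SVP; a solvent model enters by single points alone, on the geometries optimised in the gas phase. In a conductor-like polarizable continuum model of acetonitrile this step's barrier is 15.8 kcal/mol; in the SMD (solvation model based on density) continuum model of acetonitrile it is 15.9 kcal/mol; that makes a shift of +0.1 kcal/mol. In the class as counted, 105 steps, the same change of model shifts the barrier by +0.6 kcal/mol in the median, and by +0.1 kcal/mol to +1.0 kcal/mol in eight of ten; this step is one of the counted; it lies at the lower edge of that span. As for a further step of this class, its barrier in the conductor-like model of acetonitrile plus 0.6 kcal/mol stands for the one in the SMD model of acetonitrile, the margin being 0.5 kcal/mol, the farthest that the span runs from its median; such a margin leaves each model's own error aside; the margin of this class is larger than half of its median shift (0.5 kcal/mol against 0.6 kcal/mol): in eight of ten counted steps the barrier shifts the same way, by +0.1 kcal/mol at one end and +1.0 kcal/mol at the other. Taking this step as the case, 15.8 kcal/mol plus 0.6 kcal/mol is 16.4 kcal/mol; in the SMD model of acetonitrile the calculation finds 15.9 kcal/mol; the gap, 0.5 kcal/mol, lies inside the margin; the barrier in the conductor-like model of acetonitrile, left as it is, lies 0.1 kcal/mol from the value computed in the SMD model of acetonitrile: nearer than the rule's estimate.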